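Question: for the addition of `CC(=O)[CH:7]=[N+:3]=[N-:1]` to `[CH2:4]=[C:6](C)CO`, how high is the barrier at each of the levels applied to the optimised structures, and how far does each value stand from that of the geometry's own level?

The bonds change in a ring of five atoms at the saddle point: C7, N3, N1, C4 and C6. In the labelled reaction, `CC(=O)[CH:7]=[N+:3]=[N-:1].C[C:6](CO)=[CH2:4]>>CC(=O)[C@H:7]1[N:3]=[N:1][CH2:4][C@@:6]1(C)CO`, the chain C7, N3, N1 comes from the diazo compound, where C7 also bears the acetyl group. The pair C4 and C6 comes from the alkene, where C4 is the methylene end and C6 carries a methyl group and a hydroxymethyl group. Two bonds form: C7-C6 closes between the two substituted carbons, and N1-C4 closes between the terminal nitrogen and the methylene end. Inside the partners, C7-N3 drops to a single bond and C6-C4 drops to a single bond. The product `CC(=O)[C@H]1N=NC[C@@]1(C)CO` is a ring with a nitrogen-nitrogen double bond. In the transition state, the acetyl carbonyl group is s-trans to the reacting C7-N3 double bond beside it. Saddle point and minima were optimised at B3LYP-D3(BJ)/def2-SVP; every other level is a single point on those structures.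

What stays open is the size of each number. How high is the barrier at the geometry's own level, and what do the other levels return? As the convention for the energies, what follows is electronic energy at B3LYP-D3(BJ)/def2-SVP in the gas phase wherever nothing else is named, with each barrier counted from the separated molecules.

For the climb to the saddle point, with the saddle point and the minima on both sides kept as optimised at B3LYP-D3(BJ)/def2-SVP, the barrier in electronic energy above the separated molecules in the gas phase comes to 13.1 kcal/mol at B3LYP-D3(BJ)/def2-SVP, 18.4 kcal/mol at B3LYP-D3(BJ)/def2-TZVP, 15.6 kcal/mol at M06-2X/6-31G(d), 17.3 kcal/mol at PBE0-D3(BJ)/def2-TZVP, 16.9 kcal/mol at ωB97X-D/def2-SVP and 22.1 kcal/mol at ωB97X-D/def2-TZVP.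

Now the reaction energies. The geometry's own level yields a reaction energy in electronic energy between the separate, relaxed molecules of the two sides at B3LYP-D3(BJ)/def2-SVP in the gas phase that comes to -27.9 kcal/mol. With the same functional name and the other basis set comes a reaction energy in electronic energy between the separate, relaxed molecules of the two sides at B3LYP-D3(BJ)/def2-TZVP//B3LYP-D3(BJ)/def2-SVP in the gas phase that comes to -20.6 kcal/mol. Next stands a reaction energy in electronic energy between the separate, relaxed molecules of the two sides at M06-2X/6-31G(d)//B3LYP-D3(BJ)/def2-SVP in the gas phase that comes to -36.6 kcal/mol. Then comes a reaction energy in electronic energy between the separate, relaxed molecules of the two sides at PBE0-D3(BJ)/def2-TZVP//B3LYP-D3(BJ)/def2-SVP in the gas phase that comes to -30.5 kcal/mol. The remaining pair of levels supplies a reaction energy in electronic energy between the separate, relaxed molecules of the two sides at ωB97X-D/def2-SVP//B3LYP-D3(BJ)/def2-SVP in the gas phase that comes to -35.6 kcal/mol and a reaction energy in electronic energy between the separate, relaxed molecules of the two sides at ωB97X-D/def2-TZVP//B3LYP-D3(BJ)/def2-SVP in the gas phase that comes to -28.8 kcal/mol.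

Finally the shifts of the barrier, in the same order of levels. In electronic energy in the gas phase, the change from B3LYP-D3(BJ)/def2-SVP to B3LYP-D3(BJ)/def2-TZVP//B3LYP-D3(BJ)/def2-SVP raises the barrier, counted from the separated molecules, by 5.2 kcal/mol. In electronic energy in the gas phase, the change from B3LYP-D3(BJ)/def2-SVP to M06-2X/6-31G(d)//B3LYP-D3(BJ)/def2-SVP raises the barrier, counted from the separated molecules, by 2.4 kcal/mol. In electronic energy in the gas phase, the change from B3LYP-D3(BJ)/def2-SVP to PBE0-D3(BJ)/def2-TZVP//B3LYP-D3(BJ)/def2-SVP raises the barrier, counted from the separated molecules, by 4.2 kcal/mol. In electronic energy in the gas phase, the change from B3LYP-D3(BJ)/def2-SVP to ωB97X-D/def2-SVP//B3LYP-D3(BJ)/def2-SVP raises the barrier, counted from the separated molecules, by 3.7 kcal/mol. In electronic energy in the gas phase, the change from B3LYP-D3(BJ)/def2-SVP to ωB97X-D/def2-TZVP//B3LYP-D3(BJ)/def2-SVP raises the barrier, counted from the separated molecules, by 9.0 kcal/mol.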